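The analysis opens with the frontier orbital energies of two molecules: partner A is `C[N-:3][N+:9]#[C:2]c1cccc(Cl)c1`, which bears C2, N3 and N9, and partner B is `[CH2:7]=[N:4]C(F)(F)F`, which bears N4 and C7. Partner A has the HOMO of partner A at -6.0 eV at B3LYP-D3(BJ)/def2-SVP and the LUMO of partner A at -1.7 eV at B3LYP-D3(BJ)/def2-SVP. Partner B has the HOMO of partner B at -8.4 eV at B3LYP-D3(BJ)/def2-SVP and the LUMO of partner B at -1.7 eV at B3LYP-D3(BJ)/def2-SVP. Which pairing of an occupied with an empty orbital lies closer in energy? The gap from the HOMO of partner A to the LUMO of partner B at B3LYP-D3(BJ)/def2-SVP, 4.3 eV, is smaller than the gap from the HOMO of partner B to the LUMO of partner A at B3LYP-D3(BJ)/def2-SVP, 6.7 eV.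

The step as drawn is `C[N-:3][N+:9]#[C:2]c1cccc(Cl)c1.FC(F)(F)[N:4]=[CH2:7]>>C[N:3]1[N:9]=[C:2](c2cccc(Cl)c2)[N:4](C(F)(F)F)[CH2:7]1`. The step drawn here, read from left to right, is a 1,3-dipolar cycloaddition of a nitrile imine to an imine.

Reading the drawing atom by atom, C2 carries the chlorophenyl ring and N3 carries a methyl group. N4 bears the trifluoromethyl group, and C7 is a methylene end. Two bonds form: C2-N4 and N3-C7. N4-C7 drops to a single bond. C2-N9 is drawn triple on the left and double on the right. The product is a ring of five atoms.

Several questions are open at this stage. How long are the new bonds at the saddle point? How much of each exists there, and what has happened to the bonds of the two starting molecules? Does charge pass from one partner to the other on the way up?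

The optimised saddle point, with a single imaginary frequency of 208i cm-1, has C2-N4 at 2.40 Å and N3-C7 at 2.15 Å at the transition state. The charges are IAO charges and the bond orders are of Wiberg's kind, in the IAO basis, at B3LYP-D3(BJ)/def2-SVP. C2-N4 has covered 16% of the way to its product bond order at the transition state, and N3-C7 has covered 29% of the way to its product bond order. Among the bonds of the starting molecules, the same structure has C2-N9 with a bond order of 2.13, N4-C7 with a bond order of 1.60 and N3-N9 with a bond order of 1.38. Where on the path does this structure lie? The two forming bonds have made 23% of their change in bond order on average, and the transition state is early.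

Turning to the electrons, partner A has given up 0.19 e of charge at the transition state, and partner B has taken up 0.19 e of charge at the transition state.

How high is the climb to this point, and where does the path end? The level is ωB97M-V/def2-TZVP//B3LYP-D3(BJ)/def2-SVP in the gas phase, the energies are given in electronic energy and a barrier is counted from the complex of the two partners, unless something else is named. The calculation gives a barrier that comes to 3.3 kcal/mol above the complex of the two partners, in electronic energy at ωB97M-V/def2-TZVP//B3LYP-D3(BJ)/def2-SVP in the gas phase. The step closes with a reaction energy that comes to -58.6 kcal/mol between the minima at the two ends of the path, in electronic energy at ωB97M-V/def2-TZVP//B3LYP-D3(BJ)/def2-SVP in the gas phase.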